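`F[C:5]([CH2:3][C@@H:1](c1ccccc1)[CH:2]=[CH2:8])=[CH2:9]`

Question: how high is the barrier of this step, and what number does it take with each starting point and each level of theory at hand?

The ring in which the bonds change has six atoms, C1, C2, C8, C9, C5 and C3, in the reaction `F[C:5]([CH2:3][C@@H:1](c1ccccc1)[CH:2]=[CH2:8])=[CH2:9]>>F[C:5](=[CH2:3])[CH2:9][CH2:8]/[CH:2]=[CH:1]/c1ccccc1`. C1 carries the phenyl group and C5 carries the fluorine. C1 is joined to C2 and to C3, C2 is double-bonded to C8, and C5 is double-bonded to C9. C8 and C9 are the two methylene ends that meet. Read around the ring, C8-C9 forms and C1-C3 breaks. C2-C1 rises to a double bond and C3-C5 rises to a double bond, while C8-C2 drops to a single bond and C5-C9 drops to a single bond. As drawn, from left to right, this step is a Cope rearrangement. At the saddle point the six atoms of the ring lie as a boat.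

How high is the barrier, from which starting point is it counted, and what does the level of theory do to the number? The level is ωB97M-V/def2-TZVP//B3LYP-D3(BJ)/def2-SVP in the gas phase, the energies are given in electronic energy and a barrier is counted from the reactant at its lowest located minimum, unless something else is named. For this step the calculation arrives at a 42.1 kcal/mol barrier at ωB97M-V/def2-TZVP//B3LYP-D3(BJ)/def2-SVP in the gas phase, in electronic energy, above the reactant at its lowest located minimum. The path itself offers a second starting point, and with it comes a 38.0 kcal/mol barrier at ωB97M-V/def2-TZVP//B3LYP-D3(BJ)/def2-SVP in the gas phase, in electronic energy, above the minimum at the reactant end of the path.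

Now the level of theory, with the geometries held as they are. One set of structures, the saddle point and the minima on both sides as optimised at B3LYP-D3(BJ)/def2-SVP, gives a barrier in electronic energy above the reactant at its lowest located minimum in the gas phase of 34.4 kcal/mol at B3LYP-D3(BJ)/def2-SVP, 40.4 kcal/mol at M06-2X/6-31G(d), 42.1 kcal/mol at ωB97X-D/def2-TZVP and 42.1 kcal/mol at ωB97M-V/def2-TZVP. The shifts can be read one at a time. In electronic energy in the gas phase, the change from B3LYP-D3(BJ)/def2-SVP to M06-2X/6-31G(d)//B3LYP-D3(BJ)/def2-SVP raises the barrier, counted from the reactant at its lowest located minimum, by 6.0 kcal/mol. Next, in electronic energy in the gas phase, the change from B3LYP-D3(BJ)/def2-SVP to ωB97X-D/def2-TZVP//B3LYP-D3(BJ)/def2-SVP raises the barrier, counted from the reactant at its lowest located minimum, by 7.7 kcal/mol.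

Where does the step lead? The product is `[CH2:3]=[C:5](F)[CH2:9][CH2:8]/[CH:2]=[CH:1]/c1ccccc1`: the phenyl group now stands on a double bond between C1 and C2, the fluorine stands on a double bond between C5 and C3, and two methylene carbons, C8 and C9, link the two. The step has a -7.1 kcal/mol reaction energy at B3LYP-D3(BJ)/def2-SVP in the gas phase, in electronic energy, between the minima at the two ends of the path. It also has a -5.8 kcal/mol reaction energy at ωB97M-V/def2-TZVP//B3LYP-D3(BJ)/def2-SVP in the gas phase, in electronic energy, between the minima at the two ends of the path.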